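`Cc1ccc(-[c:7]2nc[cH:5][n:9][n:2]2)cc1.CO[C:4]#[CH:6]`

At the reacting atoms of the two molecules on the left, the groups as drawn are these: C7 of the triazine carries a phenyl ring with a methyl group para to its bond to C7, C5 carries one hydrogen, C4 of the alkyne carries a methoxy group, and C6 carries one hydrogen. The step as drawn is `Cc1ccc(-[c:7]2nc[cH:5][n:9][n:2]2)cc1.CO[C:4]#[CH:6]>>CO[c:4]1[cH:5]cn[c:7](-c2ccc(C)cc2)[cH:6]1.[N:9]#[N:2]`. The step drawn here, read from left to right, is a Diels-Alder reaction of a triazine or pyridazine with an alkyne in which dinitrogen leaves in the same kinetic step. From the saddle point the path followed at this level leads down to the aromatic ring and dinitrogen and passes the bicyclic adduct's geometry without stopping at a minimum.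

The triazine ring is six-membered and holds three nitrogens: C7, an unlabelled nitrogen, an unlabelled ring carbon, C5, N9 and N2 stand in that sequence around it. N2 is bonded to C7 and N9 is bonded to C5, and the two nitrogens are neighbours. C7 and C5 stand opposite each other across the ring. The partner is methoxyacetylene, a terminal alkyne whose triple bond joins C4 to C6. Two molecules stand on the right. One is a pyridine, a six-membered ring with one nitrogen, and the other is dinitrogen, made up of N2 and N9 with a triple bond between them. Two new carbon-carbon bonds stand on the product side: C7-C6 forms and C5-C4 forms. Two bonds of the triazine are gone: C7-N2 breaks and N9-C5 breaks. C6-C4, a triple bond on the left, is a ring bond of the pyridine on the right. In that ring, C6 with its hydrogen stands between the carbon bearing the phenyl ring and the carbon bearing the methoxy group, and the ring nitrogen is bonded to C7.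

The two levels differ in how the energy is computed, not in the structures: the geometries are those of B3LYP-D3(BJ)/def2-SVP; each reaction energy is taken between the separate, relaxed molecules of the two sides; electronic energies in the gas phase are used throughout. This step's reaction energy reads -107.0 kcal/mol at B3LYP-D3(BJ)/def2-SVP and -110.2 kcal/mol at ωB97M-V/def2-TZVP: the reaction energy shifts by -3.2 kcal/mol. Among the 296 steps counted for this class, the median shift is -1.8 kcal/mol and eight of ten fall between -2.9 kcal/mol and -1.0 kcal/mol; this step, not one of those counted, lies under that span. Given a further step of the class, the estimate of the reaction energy at ωB97M-V/def2-TZVP is the value at B3LYP-D3(BJ)/def2-SVP less 1.8 kcal/mol; 1.1 kcal/mol is the margin (how far that span reaches from its median); what the margin covers is the shift's spread among the counted steps, not the error of either level; 1.1 kcal/mol of margin on a median of 1.8 kcal/mol is more than half: what carries to a further step is the direction of the shift more than its size. Worked on this step, -107.0 kcal/mol less 1.8 kcal/mol makes -108.8 kcal/mol; the calculation at ωB97M-V/def2-TZVP has -110.2 kcal/mol, 1.4 kcal/mol away, outside the margin; without the median shift the two values lie 3.2 kcal/mol apart.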